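`CC(C)[N:9]=[N+:1]=[N-:8].C[C:6](C)=[CH:5]OC(F)(F)F`

Both reactions use the same azide, `CC(C)[N:9]=[N+:1]=[N-:8]`, with an isopropyl group on N9. Its partner is a trisubstituted alkene with two methyl groups on C6 and one hydrogen and one varied group on C5. The trifluoromethoxy member is drawn as `CC(C)[N:9]=[N+:1]=[N-:8].C[C:6](C)=[CH:5]OC(F)(F)F>>CC(C)[N:9]1[N:1]=[N:8][C@H:5](OC(F)(F)F)[C:6]1(C)C`. The cyanomethyl member is drawn as `CC(C)[N:9]=[N+:1]=[N-:8].C[C:6](C)=[CH:5]CC#N>>CC(C)[N:9]1[N:1]=[N:8][C@@H:5](CC#N)[C:6]1(C)C`. The change therefore sits directly on C5, an atom that gains a bond. In the trifluoromethoxy member an oxygen is bonded to C5, and in the cyanomethyl member a methylene carbon stands between C5 and the cyano group. Two bonds form, N9-C6 and N8-C5, while C6-C5 and N9-N1 drop to single bonds. The drawn product has a five-membered ring holding N9, N1, N8, C5 and C6.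

The forecaster mistook N8 for the nucleophilic end of the azide and N9 for the electrophilic end, when in fact the substituted N9 is the nucleophilic end and the terminal N8 the electrophilic one. The cyano group should make C5 slightly electron-poor and, on that mistaken premise, give N8 a sensible partner. The forecaster thought the oxygen on C5 would donate its lone pairs and make C6 the nucleophilic carbon. N8 bonding to C5 would then run against that polarity and give poorer orbital matching. Oxygen lone pairs close to N8 should add some repulsion as well. The trifluoromethyl group should damp both effects. The forecaster expected the cyanomethyl member to have the lower barrier and guessed a size for the gap.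

The level is ωB97M-V/def2-TZVP//B3LYP-D3(BJ)/def2-SVP in the gas phase, the energies are given in electronic energy and a barrier is counted from the separated molecules, unless something else is named. The blind forecast that the cyanomethyl member would have the lower barrier holds: the barrier in electronic energy above the separated molecules at ωB97M-V/def2-TZVP//B3LYP-D3(BJ)/def2-SVP in the gas phase for the trifluoromethoxy member, 22.9 kcal/mol, is higher than that for the cyanomethyl member, 19.0 kcal/mol. As for the size, the blind forecast of 2.0 kcal/mol for the gap by which the cyanomethyl member would lie below the other, both barriers taken in electronic energy above the separated molecules at ωB97M-V/def2-TZVP//B3LYP-D3(BJ)/def2-SVP in the gas phase, came out 1.9 kcal/mol too small, which counts as a hit. With trifluoromethoxy on C5 in place of cyanomethyl, the barrier in electronic energy above the separated molecules at ωB97M-V/def2-TZVP//B3LYP-D3(BJ)/def2-SVP in the gas phase of the trifluoromethoxy member lies 3.9 kcal/mol above that of the cyanomethyl member.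

Now the two transition states. By bond order is meant the Wiberg bond order in the IAO basis, at B3LYP-D3(BJ)/def2-SVP. The varied group stands on C5. The bond to ask about next is N8-C5, then N9-C6. N8-C5 at the transition state of the trifluoromethoxy member, 2.12 Å, is shorter than N9-C6, 2.17 Å. N9-C6 at the transition state of the cyanomethyl member, 2.17 Å, is longer than N8-C5, 2.12 Å. The two members are about the same in the N9-C6 distance, the N8-C5 distance, the share of its change in bond order that N9-C6 has made and the share of its change in bond order that N8-C5 has made, all at the transition state. For the progress of the two new bonds in one member, at the transition state of the trifluoromethoxy member, N8-C5 and N9-C6 are about equally far along. The transition state is early in both members.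

Where does each step end? The reaction energy in electronic energy between the separate, relaxed molecules of the two sides at ωB97M-V/def2-TZVP//B3LYP-D3(BJ)/def2-SVP in the gas phase for the trifluoromethoxy member, -29.9 kcal/mol, is higher than that for the cyanomethyl member, -32.2 kcal/mol.

Last, the same pair of barriers from the method that supplied the geometries: the barrier in electronic energy above the separated molecules at B3LYP-D3(BJ)/def2-SVP in the gas phase for the trifluoromethoxy member, 16.7 kcal/mol, is higher than that for the cyanomethyl member, 11.9 kcal/mol.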